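Read as drawn, the step `C[CH2:9][CH:4](C(O)(O)[C:2](O)=[O:5])[OH:7]>>C[CH2:9][C:2](O)(C(O)(O)[CH:4]=[O:7])[OH:5]` has its reacting atoms on a five-carbon carboxylic acid: the alcohol carbon C4 and the carboxyl carbon C2 are joined through one carbon that bears two hydroxyl groups. Sorted by what happens to the bonds, this step stands with steps that start from one molecule, from two public data sets, recomputed alike, in which likewise a carbon-carbon bond forms, a hydrogen-oxygen bond forms, a carbon-carbon bond breaks, a hydrogen-oxygen bond breaks, a carbon-oxygen single bond becomes a double bond and a carbon-oxygen double bond becomes a single bond. In the steps of one class the same bonds change and the same ones share an atom; the members have at most 10 non-hydrogen atoms. In the reactant, C4 bears one hydrogen, the alcohol oxygen O7 with its hydrogen H7, the diol carbon and the methylene carbon C9. C9 bears two hydrogens and a terminal methyl group, and with that methyl group it makes up an ethyl group on C4. C2 bears the carbonyl oxygen O5, a hydroxyl group and the same diol carbon. Two bonds break: C9-C4, which detaches the ethyl group from C4, and O7-H7, the bond from the alcohol oxygen to its hydrogen. Two bonds form: C2-C9, which attaches the ethyl group to the carboxyl carbon, and O5-H7, which places H7 on the carbonyl oxygen. C4-O7 rises to a double bond, and C2-O5 drops to a single bond. At the saddle point the reacting atoms C2, O5, H7, O7, C4 and C9 form a ring of six atoms. What is new in the product `C[CH2:9][C:2](O)([OH:5])C(O)(O)[CH:4]=[O:7]` is the aldehyde group at C4 and a C2 that bears the ethyl group and two hydroxyl groups. The geometries come from B3LYP-D3(BJ)/def2-SVP; the barriers, electronic energies in the gas phase, count from the minimum at the reactant end of the path. At M06-2X/def2-TZVP this step's barrier is 79.9 kcal/mol, at ωB97M-V/def2-TZVP 80.1 kcal/mol: a move by +0.2 kcal/mol. For that change the class's median is +0.4 kcal/mol over 178 steps computed alike; eight of ten lie between -0.5 kcal/mol and +2.2 kcal/mol; this step lies inside that span. A small median move, +0.4 kcal/mol: the allowance is what to mind; the barrier at ωB97M-V/def2-TZVP of a next step computed alike is estimated by its barrier at M06-2X/def2-TZVP with the class's median added, give or take 1.8 kcal/mol: in the class itself that held for eight of ten or more of the steps. Left as it stands, this step's 79.9 kcal/mol at M06-2X/def2-TZVP lies 0.2 kcal/mol from its barrier at ωB97M-V/def2-TZVP; once the median is added the distance is 0.2 kcal/mol (the sum: 80.3 kcal/mol): within the allowance. The 178 steps counted include this step.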